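Which bonds change when `[H]/N=[CH:4]/[C:7](C)=[C:1](/C)[O:8]C` splits into two molecules, and what does the calculation give for the barrier of that step? C1 carries a methyl group and the methoxy oxygen O8, and its double-bond partner C7 carries a second methyl group and C4. C4 is the carbon of an imine: it bears one hydrogen and a double bond to a nitrogen that itself bears one hydrogen. The step as drawn is `[H]/N=[CH:4]/[C:7](C)=[C:1](/C)[O:8]C>>[H]/N=[CH:4]/[O:8]C.C[C:1]#[C:7]C`. A carbon-oxygen bond forms, a carbon-carbon bond breaks, a carbon-oxygen bond breaks and a carbon-carbon double bond becomes a triple bond: this pattern the step shares with the other members of its class, steps that start from one molecule, all from a public data set, all recomputed alike. The sorting looks at the changing bonds and at which of them share an atom, at nothing beyond in the molecule; the members hold up to 10 non-hydrogen atoms. The reactant is a single neutral open-chain molecule, an enol ether with the imine group on its second alkene carbon. Along the chain, O8 and C4 stand three bonds apart, with C1 and C7 between them. The C1-O8 bond breaks, which takes the methoxy group off C1. The C7-C4 bond breaks, which takes the imine carbon off C7. The C4-O8 bond forms, and C1-C7, a double bond in the reactant, rises to a triple bond. At the saddle point C1, C7, C4 and O8 form a ring of four atoms. In the products C4 bears the methoxy oxygen, its hydrogen and the imine nitrogen, and C1 and C7 are the two carbons of an alkyne, each with one methyl group. Counted from the minimum at the reactant end of the path: electronic energies, gas phase, geometries from B3LYP-D3(BJ)/def2-SVP throughout. Between M06-2X/def2-TZVP and ωB97M-V/def2-TZVP this step's barrier moves by -2.3 kcal/mol: from 93.4 kcal/mol to 91.1 kcal/mol. For that change the class's median is -2.3 kcal/mol over 87 steps computed alike; eight of ten lie between -3.5 kcal/mol and -1.5 kcal/mol; this step lies inside that span. For a next step computed alike expect the barrier at ωB97M-V/def2-TZVP within 1.2 kcal/mol of its barrier at M06-2X/def2-TZVP plus the class's median: it held in eight of ten or more of these steps. Taken as it is, this step's barrier at M06-2X/def2-TZVP misses the one at ωB97M-V/def2-TZVP by 2.3 kcal/mol; once the median is added the distance is 0.0 kcal/mol (the sum: 91.1 kcal/mol): within the allowance. The 87 steps counted include this step.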